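How far along its path does the saddle point of this step lie, and where does that place the step among others of its class?

The groups at the reacting atoms can be read off the two molecules as drawn. In `c1ccc([N+:3](=[CH2:7])[O-:6])cc1`, N3 carries a phenyl ring besides its double bond to C7 and its single bond to O6, with a formal positive charge on N3 and a formal negative charge on O6. C7 is a methylene end with two hydrogens and nothing else, and O6 has no further substituent. In `NC(=O)[CH:8]=[CH2:4]`, C8 carries one hydrogen and a primary amide group, whose carbonyl carbon stands right next to C8, and C4 is a methylene end. Of the five reacting atoms, then, N3 bears the phenyl ring and C8 bears the amide group, while C7 and C4 bear hydrogens alone. The step as drawn is `c1ccc([N+:3](=[CH2:7])[O-:6])cc1.NC(=O)[CH:8]=[CH2:4]>>NC(=O)[C@@H:8]1[O:6][N:3](c2ccccc2)[CH2:7][CH2:4]1`. As drawn, from left to right, this step is a 1,3-dipolar cycloaddition of a nitrone to an alkene.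

The three atoms C7, N3 and O6 of the nitrone and the two atoms C8 and C4 of the alkene are the reacting atoms. Two bonds form in this step: C7-C4 joins the two methylene ends, and O6-C8 joins the oxygen of the nitrone to the carbon that bears the amide group. C7-N3 drops to a single bond, and C4-C8 drops to a single bond. N3 and O6 stay bonded to each other, and the formal charges on both atoms are gone in the product, `NC(=O)[C@@H:8]1[O:6][N:3](c2ccccc2)[CH2:7][CH2:4]1`. That product holds a ring of five atoms, running C8, O6, N3, C7, C4 and back to C8. The phenyl ring stays on N3 and the amide group stays on C8. C7 and C4 are now two neighbouring methylene groups of the ring. C8 carries four different groups in the product, namely hydrogen, the amide group, O6 and C4, and the product is drawn with one configuration at that carbon.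

The transition state of this step is exo, with the amide carbonyl group s-cis to the C4-C8 double bond, and at the saddle point the reacting atoms form a ring of five atoms.

A bond's progress is the share made of its change in Wiberg bond order from end to end of the path; the energies, electronic, in the gas phase, at B3LYP-D3(BJ)/def2-SVP, count from the complex of the two partners. This step's barrier is 7.7 kcal/mol and its reaction energy -29.1 kcal/mol. The saddle point has C7-C4 at 2.10 Å (bond order 0.42) and O6-C8 at 2.29 Å (bond order 0.25). 33%: so far, on the mean, the two forming bonds have come at the saddle point; over 415 steps of the class, computed alike, the median is 39%, and the middle eight tenths run from 30% to 42%: this step lies inside that span. Up to a reaction energy of -20.9 kcal/mol, their median, these steps make up the more downhill half, with saddle points at a median of 37%; the other half at 41%: in this class the bonds have come less far at the saddle points of the more downhill steps; this step is of the more downhill half. Its class beside two others computed alike, in the order of their median reaction energies; each gives that median and the median of how far the bonds have come at the saddle points: an epoxidation of an alkene by a peracid (the Prilezhaev reaction), 120 steps: -52.6 kcal/mol, 28%; this step's class, 415 steps: -20.9 kcal/mol, 39%; a loss of carbon monoxide from a pyrrole-2,3-dione to an imidoylketene, 49 steps: +39.7 kcal/mol, 75%. Eight of ten or more of the steps of this step's class keep within 9 points of its median; allow for as much on a next step of the class; less far the more downhill that next step is. At the more reliable ωB97M-V/def2-TZVP the median reaction energy for the loss of carbon monoxide from a pyrrole-2,3-dione to an imidoylketene would be about +31 kcal/mol in place of +39.7 kcal/mol.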